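`c1coc(/[CH:6]=[CH:4]/[CH:9]=[CH2:5])c1.c1coc([CH:2]=[O:1])n1`

The diene is a chain of four carbons, C6, C4, C9 and C5. C6 carries a furan ring, while C5 is an open methylene end. C2 is the aldehyde carbon of the other molecule. It is double-bonded to O1 and carries an oxazole ring through the ring carbon between that ring's oxygen and nitrogen. The reaction as drawn is `c1coc(/[CH:6]=[CH:4]/[CH:9]=[CH2:5])c1.c1coc([CH:2]=[O:1])n1>>c1coc([C@@H:6]2[CH:4]=[CH:9][CH2:5][O:1][C@H:2]2c2ncco2)c1`. As drawn, from left to right, this step is a hetero-Diels-Alder reaction of a diene with a heterodienophile. Two bonds form, C6-C2 and C5-O1. C6-C4 and C9-C5 drop to single bonds, C4-C9 rises to a double bond and C2-O1 drops to a single bond. The path studied is the exo one, and the reacting atoms form a ring of six atoms at its transition state.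

From these structures, the forecaster reasoned that the furan ring would make C6 the nucleophilic end of the diene (probably a mistake, as this electron-rich ring should give that role to the far end, C5) and that the oxazole would make the carbonyl a better acceptor than a plain aliphatic aldehyde. The forecaster judged that a carbonyl would still be a poor partner for an uncatalysed thermal cycloaddition. It expected the lost conjugation with both rings to add to the cost. The forecaster expected a barrier above that of an all-carbon cycloaddition. For the reaction energy, the forecaster reasoned that two pi bonds would become two single bonds with one strong carbon-oxygen bond among them and that two conjugations would be lost. It expected a clearly exothermic step that would release less than an all-carbon case.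

One convention governs what comes next: unless something else is named, an energy here is an electronic energy at ωB97M-V/def2-TZVP on geometries from B3LYP-D3(BJ)/def2-SVP in the gas phase and a barrier is counted from the separated molecules. The calculation gives the exo saddle point a barrier of 25.2 kcal/mol above the separated molecules, in electronic energy at ωB97M-V/def2-TZVP//B3LYP-D3(BJ)/def2-SVP in the gas phase. As to this height, the blind forecast of 26.0 kcal/mol for the barrier in electronic energy above the separated molecules at ωB97M-V/def2-TZVP//B3LYP-D3(BJ)/def2-SVP in the gas phase turned out 0.8 kcal/mol too high, which counts as a hit.

The first correction yields a barrier of 26.7 kcal/mol above the separated molecules, in electronic energy with zero-point energy at ωB97M-V/def2-TZVP//B3LYP-D3(BJ)/def2-SVP in the gas phase. The next quantity is the heat taken up at constant pressure on the way to the saddle point, with the thermal motion of the molecules and the pressure-volume work counted in. That quantity stands as a barrier of 26.0 kcal/mol above the separated molecules, in enthalpy at ωB97M-V/def2-TZVP//B3LYP-D3(BJ)/def2-SVP in the gas phase. Free energy comes next, with a barrier of 39.3 kcal/mol above the separated molecules, in free energy (harmonic, 1 atm) at ωB97M-V/def2-TZVP//B3LYP-D3(BJ)/def2-SVP in the gas phase. The treatment of the low modes then provides a barrier of 40.7 kcal/mol above the separated molecules, in free energy (low modes after Grimme, 1 atm) at ωB97M-V/def2-TZVP//B3LYP-D3(BJ)/def2-SVP in the gas phase. The choice of standard state leads to a barrier of 38.8 kcal/mol above the separated molecules, in free energy (low modes after Grimme, 1 M) at ωB97M-V/def2-TZVP//B3LYP-D3(BJ)/def2-SVP in the gas phase. Its harmonic counterpart is a barrier of 37.4 kcal/mol above the separated molecules, in free energy (harmonic, 1 M) at ωB97M-V/def2-TZVP//B3LYP-D3(BJ)/def2-SVP in the gas phase.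

The path ends in a -20.4 kcal/mol reaction energy between the minima at the two ends of the path, in electronic energy at ωB97M-V/def2-TZVP//B3LYP-D3(BJ)/def2-SVP in the gas phase. The geometry method reports a -13.6 kcal/mol reaction energy between the minima at the two ends of the path, in electronic energy at B3LYP-D3(BJ)/def2-SVP in the gas phase. The step also carries a -23.5 kcal/mol reaction energy between the separate, relaxed molecules of the two sides, in electronic energy at ωB97M-V/def2-TZVP//B3LYP-D3(BJ)/def2-SVP in the gas phase. For that quantity, the blind forecast of -18.0 kcal/mol for the reaction energy in electronic energy between the separate, relaxed molecules of the two sides at ωB97M-V/def2-TZVP//B3LYP-D3(BJ)/def2-SVP in the gas phase turned out 5.5 kcal/mol too high.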